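The bonds to make and break stand in the labelled reaction, `[CH:8]#[N+:7][CH2-:9].COC(OC)[C:3]1=[CH:4]CCC1>>COC(OC)[C@:3]12CCC[C@H:4]1[CH2:9][N:7]=[CH:8]2`: C8-C3 and C9-C4 form, and no bond breaks outright. The step drawn here, read from left to right, is a 1,3-dipolar cycloaddition of a nitrile ylide to an alkene. What is the ylide? It is a chain of three heavy atoms, `[CH:8]#[N+:7][CH2-:9]`. C8 carries one hydrogen and a triple bond to N7, N7 carries the formal positive charge and a single bond to C9, and C9 is a methylene end with the formal negative charge. And the alkene? It is `COC(OC)[C:3]1=[CH:4]CCC1`, a ring of five carbons with its double bond between C3 and C4. C3 carries the dimethoxymethyl group, C4 carries one hydrogen, and the other three ring atoms are methylene groups. C3-C4 drops to a single bond, and the carbon-nitrogen triple bond of the ylide ends as a double bond. What is new in the product, `COC(OC)[C@@:3]12[CH:8]=[N:7][CH2:9][C@@H:4]1CCC2`? A second five-membered ring, made of C3, C4, C9, N7 and C8, is fused to the carbocycle at C3-C4. C3 now bears four carbons, C4 bears three carbons and a hydrogen, both are stereocentres as drawn, and the formal charges are gone.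

Both barriers start from the separated molecules; B3LYP-D3(BJ)/def2-SVP is the level of geometries, harmonic frequencies and energies alike; the gases are ideal, 1 atm each, 298.15 K; in this class two molecules meet at the saddle point. From electronic to Gibbs free energy a barrier adds three changes: zero-point energy, thermal enthalpy, and entropy times minus the temperature. This step shows 4.5 kcal/mol as electronic barrier and 18.8 kcal/mol in free energy, hence a correction of +14.3 kcal/mol. Taken alone the entropy term amounts to +13.4 kcal/mol; joining two freely moving molecules into one unit at the saddle point trades translation and rotation for vibration. Among 250 steps of this class the correction runs from +12.6 kcal/mol to +13.9 kcal/mol in four cases of five, with +13.2 kcal/mol as its median; the step told here lies over that range. For a further step of the class: its electronic barrier plus 13.2 kcal/mol, margin 0.7 kcal/mol: enough in at least four of five counted steps. Here: 17.7 kcal/mol by the sum, 18.8 kcal/mol by the calculation: 1.1 kcal/mol apart, outside the margin.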